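`COC(=O)C[N+:8](=[CH2:3])[O-:1].N#CC[CH:5]=[CH2:7]>>COC(=O)C[N:8]1[CH2:3][C@@H:5](CC#N)[CH2:7][O:1]1`

`CC[N+:8](=[CH2:3])[O-:1].N#CC[CH:5]=[CH2:7]>>CC[N:8]1[CH2:3][C@@H:5](CC#N)[CH2:7][O:1]1`

As drawn, from left to right, either reaction is a 1,3-dipolar cycloaddition of a nitrone to an alkene.

Both reactions share the same alkene and the same reacting atoms. The alkene partner is a terminal alkene with a double bond between C5 and C7: C7 is a methylene end, and C5 carries a cyanomethyl group. In each nitrone, the methylene carbon C3 is double-bonded to N8, which has a formal positive charge, and N8 is single-bonded to O1, which has a formal negative charge. Two bonds form, C3-C5 and O1-C7. The C3-N8 bond drops to a single bond, and the C5-C7 bond drops to a single bond. The one group that differs sits directly on N8: the (methoxycarbonyl)methyl member has a methylene linked to a methyl ester there, and the ethyl member has an ethyl group. N8 forms no new bond, but it is the neighbour of C3 and O1, which each do. Each product is a neutral isoxazolidine, a saturated ring of five atoms running through N8, C3, C5, C7 and O1. In this ring, C5 is a stereocentre carrying the cyanomethyl group, and N8 carries the group that differs.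

All barriers here are electronic energies in the gas phase; both members' barriers are counted from the separated molecules; gaps of 1.0 kcal/mol or less are left uncalled; both levels are asked on one set of geometries, optimised at B3LYP-D3(BJ)/def2-SVP.

The (methoxycarbonyl)methyl member comes to a barrier of 3.5 kcal/mol at B3LYP-D3(BJ)/def2-SVP, the ethyl member to one of 6.7 kcal/mol: the two lie 3.2 kcal/mol apart, and the (methoxycarbonyl)methyl member has the lower barrier.

At B3LYP-D3(BJ)/def2-TZVP the barrier is 9.9 kcal/mol for the (methoxycarbonyl)methyl member and 11.6 kcal/mol for the ethyl member, a gap of 1.7 kcal/mol with the (methoxycarbonyl)methyl member as the lower.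

Going from B3LYP-D3(BJ)/def2-SVP to B3LYP-D3(BJ)/def2-TZVP, the barrier of the (methoxycarbonyl)methyl member moves by +6.4 kcal/mol, that of the ethyl member by +4.9 kcal/mol; with its sign, as the ethyl member's barrier less the (methoxycarbonyl)methyl member's, the gap reads +3.2 kcal/mol and then +1.7 kcal/mol: a move of 1.5 kcal/mol.

Taking the counted pairs of the class together, 161 pairs of 208 reactions, a barrier's move has a median size of 5.1 kcal/mol, a gap's move one of 0.4 kcal/mol, and eight of ten gaps move by no more than 0.9 kcal/mol; where the gap is called at B3LYP-D3(BJ)/def2-SVP, in 97 pairs, the order holds at B3LYP-D3(BJ)/def2-TZVP in 81, turns in 2 and is too close to call in 14; this pair is one of those counted.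

Should a further pair of this class come up, the estimate of the gap at B3LYP-D3(BJ)/def2-TZVP is the gap at B3LYP-D3(BJ)/def2-SVP, to within 0.9 kcal/mol in eight cases of ten; the barriers themselves move at least twice as far: 5.1 kcal/mol in the median against 0.4 kcal/mol; what is counted is how the change of level carries through a pair, not the error of either level.

For this pair the gap's move is 1.5 kcal/mol: beyond the 0.9 kcal/mol of eight in ten; the pair's order holds: the (methoxycarbonyl)methyl member has the lower barrier at B3LYP-D3(BJ)/def2-SVP and at B3LYP-D3(BJ)/def2-TZVP.

How often such an estimate holds was counted on some computed cases of the class; for further cases it may hold less often.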